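As drawn, `C[N:8](C)[C:4][CH2:6]C(F)(F)F>>C[N:8](C)/[CH:4]=[CH:6]\C(F)(F)F` places a dimethylamino group on C4 and a trifluoromethyl group on the neighbouring carbon, C6.

The step drawn here, read from left to right, is a 1,2-shift of hydrogen in a singlet carbene.

In the reactant `C[N:8](C)[C:4][CH2:6]C(F)(F)F`, C4 is the carbene carbon. It has two bonds, one to N8 and one to C6, and it carries no hydrogen. N8 is the nitrogen of the dimethylamino group: it bears two methyl groups, and its third bond goes to C4. C6 is a methylene carbon with four single bonds: to C4, to the carbon of the trifluoromethyl group, to H6 and to a second hydrogen. Of the two hydrogens on C6, H6 is the one that takes part in the step; the other one stays on C6, as does the trifluoromethyl group. The molecule is drawn with no formal charge on any atom and contains no ring, and the same is true of the product. Reactant and product are isomers: both hold the same atoms, and the step as drawn involves one molecule.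

Between these structures, one bond forms and one breaks: H6-C4 is the new bond, and H6-C6 is lost. C6-C4 rises to a double bond. The N8-C4 bond is drawn single on both sides. The product `C[N:8](C)/[CH:4]=[CH:6]\C(F)(F)F` is an alkene: C4 now bears the former H6 and N8, C6 bears one hydrogen and the trifluoromethyl group, and the double bond is drawn with the dimethylamino and trifluoromethyl groups on the same side.

In this class one molecule passes through the saddle point; level, geometries and harmonic frequencies: B3LYP-D3(BJ)/def2-SVP; an ideal gas, 298.15 K, 1 atm; barriers count from the reactant at its lowest located minimum. A Gibbs free energy of activation adds to the electronic barrier the changes in zero-point energy, thermal enthalpy and, times minus the temperature, entropy. A correction of -2.0 kcal/mol leads from 31.8 kcal/mol in electronic energy to 29.8 kcal/mol in free energy. 117 reactions of the class are counted: their median correction is -1.6 kcal/mol, and four of five run from -2.6 kcal/mol to -0.8 kcal/mol; here it lies inside that range. A margin of 1.0 kcal/mol around the electronic barrier less 1.6 kcal/mol took in at least four in five of these reactions: keep it for a further reaction. Here: 31.8 kcal/mol less 1.6 kcal/mol leaves 30.2 kcal/mol, against 29.8 kcal/mol computed: 0.4 kcal/mol apart, inside the margin.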